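The question is how high the barrier is and what the transition state looks like in the step `COC(=O)[c:10]1[n:11][cH:9][cH:7][n:3][n:4]1.C[Se][CH:8]=[CH2:2]>>COC(=O)[C@:10]12[N:11]=[CH:9][C@H:7]([N:3]=[N:4]1)[CH2:2][C@H:8]2[Se]C`.

On seeing the structures the forecaster thought that the ester group and the ring nitrogens should make the ring a ready acceptor of electrons from the alkene bearing selenium. As drawn, from left to right, this step is a Diels-Alder reaction of an azine with an alkene. Partner A is `COC(=O)[c:10]1[n:11][cH:9][cH:7][n:3][n:4]1`, which bears N3, N4, C7, C9, C10 and N11, and partner B is `[CH2:2]=[CH:8][Se]C`, which bears C2 and C8.

The ring of partner A has six atoms, C10, N11, C9, C7, N3 and N4, with N3 bonded to N4. C10 carries the ester group, and C7 and C9 each carry a hydrogen. In partner B, C8 carries selenium with its methyl group, and C2 is the end methylene. Two bonds form, C10-C8 and C7-C2. C10 and C7 stand opposite each other in the ring, so the two alkene carbons bridge them and the product is bicyclic. The product draws N4-N3 and N11-C9 as double bonds, C2-C8 drops from a double to a single bond, and C10 becomes a quaternary carbon.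

The forecaster reasoned that selenium would push electron density onto C2. It expected C7-C2 to be the shorter of the two bonds at the transition state. The forecaster argued that C10-C8 should stay the longer one, since selenium could stabilise positive charge on C8 and since both ends of that bond would carry a substituent. The forecaster reasoned that a good acceptor and a reasonable donor should keep the barrier in check, but it expected a cost from partly disrupting the ring. The forecaster judged that the transition state should be central, with one bond developed and the other only incipient.

Turning to the calculation, the saddle point has a single imaginary frequency of 513i cm-1. Along the path the bonds change in one stage. The optimised structure has C10-C8 at 2.32 Å at the transition state. The forecast of 2.65 Å for C10-C8 is 0.33 Å longer than the calculated value. The other new bond has C7-C2 at 2.01 Å. The forecast of 2.15 Å for C7-C2 is 0.14 Å longer than the calculated value and counts as a hit. The path ends with C10-C8 at 1.57 Å at the product end of the path and C7-C2 at 1.56 Å.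

Bond orders come next. By bond order is meant the Wiberg bond order in the IAO basis, by charge the IAO charge, at B3LYP-D3(BJ)/def2-SVP. On that measure the saddle point carries a C10-C8 bond order of 0.29 at the transition state and a C7-C2 bond order of 0.48. C10-C8 stands at 31% of its change in bond order, and C7-C2 stands at 50% of its change in bond order. The two forming bonds have made 41% of their change in bond order on average. The blind forecast that the transition state would be central holds: this is a central transition state. C7-C2 is further along than C10-C8 at the transition state. In the imaginary mode itself, C10-C8 makes up 26% of the stretching of the two forming bonds in the imaginary mode, and C7-C2 makes up 74% of the stretching of the two forming bonds in the imaginary mode. Within the ring, the saddle point carries an N4-N3 bond order of 1.64 at the transition state and an N11-C9 bond order of 1.62. Two other ring bonds carry a C10-N4 bond order of 1.22 and an N3-C7 bond order of 1.19.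

The frontier orbitals of the partners are the next thing to look at. The gap from the HOMO of partner B to the LUMO of partner A at B3LYP-D3(BJ)/def2-SVP, 3.2 eV, is smaller than the gap from the HOMO of partner A to the LUMO of partner B at B3LYP-D3(BJ)/def2-SVP, 6.9 eV. On charge, partner A has taken up 0.17 e of charge at the transition state, and partner B has given up 0.17 e of charge at the transition state.

Energies remain. What follows is enthalpy at ωB97M-V/def2-TZVP on geometries from B3LYP-D3(BJ)/def2-SVP in the gas phase wherever nothing else is named, with each barrier counted from the complex of the two partners. The cost of reaching the saddle point can be split by partner. The 23.1 kcal/mol of electronic energy to distort partner A, the 13.6 kcal/mol of electronic energy to distort partner B and the electronic interaction energy of -24.2 kcal/mol between them add up to the barrier of 12.5 kcal/mol in electronic energy above the separated molecules at B3LYP-D3(BJ)/def2-SVP in the gas phase. The whole step comes with a -12.8 kcal/mol reaction energy in enthalpy between the minima at the two ends of the path at ωB97M-V/def2-TZVP//B3LYP-D3(BJ)/def2-SVP in the gas phase. For the climb itself, the calculation gives a barrier of 24.5 kcal/mol in enthalpy above the complex of the two partners at ωB97M-V/def2-TZVP//B3LYP-D3(BJ)/def2-SVP in the gas phase. The blind forecast of 20.0 kcal/mol for the barrier in enthalpy above the complex of the two partners at ωB97M-V/def2-TZVP//B3LYP-D3(BJ)/def2-SVP in the gas phase lies 4.5 kcal/mol under the calculated value.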